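`CC[C:7]#[N+:5][O-:9].O=C1C=CC(=O)[CH:1]=[C:6]1Br`

Groups on the reacting atoms, as drawn. C7 carries an ethyl group and is triple-bonded to N5. N5 carries the formal plus charge, and O9, bonded to N5, carries the formal minus charge. That chain of three atoms plus the ethyl group is the whole of one reactant, `CC[C:7]#[N+:5][O-:9]`.

The other reactant, `O=C1C=CC(=O)[CH:1]=[C:6]1Br`, is a bromoquinone: a six-membered ring with two carbonyl groups across from each other and two carbon-carbon double bonds between them. The double bond with the labels is C1-C6. C6 holds the bromine and C1 holds a hydrogen. Each of these two atoms is also bonded to a ring carbonyl carbon, C6 to one and C1 to the other. The second double bond of the ring has a hydrogen on each of its carbons and stays outside the change.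

Now what happens, all in the same step: C7-C1 forms and O9-C6 forms. The carbon end of the chain goes to the hydrogen-bearing ring carbon, and the oxygen end goes to the bromine-bearing one. C7-N5 drops to a double bond and C1-C6 drops to a single bond.

The product, `CC[C:7]1=[N:5][O:9][C@:6]2(Br)C(=O)C=CC(=O)[C@H:1]12`, is bicyclic. A new five-membered ring of C7, N5, O9, C6 and C1 is fused to the old six-membered ring, and the two rings share C1 and C6. The ethyl group stays on C7, which is now a ring carbon double-bonded to N5. O9 sits between N5 and C6. The bromine stays on C6, whose four neighbours are now the bromine, O9, C1 and a carbonyl carbon. C1 keeps its hydrogen and holds C7, C6 and the other carbonyl carbon. Both carbonyl groups survive, one on each side of the ring fusion, with the unlabelled double bond between them. C1 and C6 are drawn as stereocentres in the product.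

As drawn, this reaction is a 1,3-dipolar cycloaddition of a nitrile oxide to an alkene; a card of that class is counted over 54 such reactions that we have computed ourselves, each with a path that joins its two ends; all of them pair a nitrile oxide with a doubly activated cyclic alkene; the card was counted without this reaction, of which the same holds. A barrier counts from the separated molecules; all energies are electronic, at ωB97M-V/def2-TZVP//B3LYP-D3(BJ)/def2-SVP in the gas phase. Eight of ten barriers of the card lie between 5.1 kcal/mol and 12.6 kcal/mol; the median, 7.4 kcal/mol, is the estimate for this reaction. The card's test on itself: each member is left out in turn and given the median of the others; the mean absolute error is 2.3 kcal/mol, and 56% of the estimates lie within two kcal/mol. Computed for this reaction itself, the barrier is 7.8 kcal/mol. Against the card's middle eight tenths this barrier lies inside the span. The estimate missed by 0.4 kcal/mol, too low; that is smaller than the card's mean error of 2.3 kcal/mol. At the saddle point, C7-C1 measures 2.11 Å to 2.24 Å in eight of ten of the card's reactions; the estimate, their median, is 2.16 Å, the calculated length 2.08 Å, 0.08 Å apart; O9-C6 measures 2.20 Å to 2.38 Å in eight of ten of the card's reactions; the estimate, their median, is 2.29 Å, the calculated length 2.33 Å, 0.04 Å apart. Of the two forming bonds, estimate and calculation have the same one as the longer: O9-C6. The saddle point is early, judged by how far the bond changes have come.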